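`Fc1ccc([C:7]#[N+:4][CH2-:5])cc1.Fc1ccc([C:8]#[CH:2])cc1>>Fc1ccc([C:7]2=[N:4][CH2:5][CH:2]=[C:8]2c2ccc(F)cc2)cc1`

`Fc1ccc([C:7]#[N+:4][CH2-:5])cc1.c1ccc([C:8]#[CH:2])nc1>>Fc1ccc([C:7]2=[N:4][CH2:5][CH:2]=[C:8]2c2ccccn2)cc1`

Read from left to right, both reactions drawn here are of one class: each is a 1,3-dipolar cycloaddition of a nitrile ylide to an alkyne.

One thing differs between the two drawings: the substituent on C8 of the alkyne. The 4-fluorophenyl member has a 4-fluorophenyl ring there, and the 2-pyridyl member has a 2-pyridyl ring, attached through the ring carbon next to the pyridine nitrogen. Everything else is identical in both.

Dipole first, same molecule in both members: the nitrile ylide `[CH2-:5][N+:4]#[C:7]c1ccc(F)cc1`. C7 carries a 4-fluorophenyl ring and is triple-bonded to N4, which has the formal plus charge. N4 is bonded to C5, a methylene end with the formal minus charge. The partner is a terminal alkyne: C8 carries the varied ring, and C2 carries a hydrogen.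

Two bonds form in each reaction, C7-C8 and C5-C2. No bond breaks as drawn. C8-C2 drops to a double bond, and the carbon-nitrogen triple bond of the ylide appears as a double bond in the product.

Note the position of the varied ring: directly on C8, an atom that gains a bond.

Each product is neutral and has a five-membered ring of four carbons and one nitrogen. The ring holds one carbon-nitrogen double bond, one carbon-carbon double bond and a methylene group. The 4-fluorophenyl ring on C7 and the varied ring on C8 sit on neighbouring ring atoms.

The zero of both barriers is the separated molecules; the level and the medium stay the same throughout: B3LYP-D3(BJ)/def2-SVP, in the gas phase; a gap is called only where it is larger than 1.0 kcal/mol; one set of geometries, from B3LYP-D3(BJ)/def2-SVP, serves both kinds of energy, and the harmonic frequencies come from there too; the zero-point-corrected energy is the electronic energy plus the zero-point energy of the harmonic vibrations.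

In electronic energy one finds a barrier of 3.3 kcal/mol for the 4-fluorophenyl member and of 2.3 kcal/mol for the 2-pyridyl member: 1.0 kcal/mol apart, and so too close to call.

In the zero-point-corrected energy the calculation gives 3.9 kcal/mol for the 4-fluorophenyl member and 2.7 kcal/mol for the 2-pyridyl member; the 2-pyridyl member's is the lower by 1.2 kcal/mol.

Between electronic energy and the zero-point-corrected energy the two barriers move by +0.6 kcal/mol (the 4-fluorophenyl member) and +0.4 kcal/mol (the 2-pyridyl member); the 2-pyridyl member's barrier less the 4-fluorophenyl member's makes a gap of -1.0 kcal/mol before the change and of -1.2 kcal/mol after, a move of 0.2 kcal/mol.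

Across 136 counted pairs of 153 reactions in this class, a single barrier moves by a median of 0.9 kcal/mol, the gap of a pair by a median of 0.2 kcal/mol, signs left aside; eight of ten gaps keep within 0.4 kcal/mol; the order that is called in electronic energy, in 99 pairs, stands in the zero-point-corrected energy in 94, is turned round in none and is too close to call in 5; this pair is one of those counted.

Turning to a further pair of the class, the gap in the zero-point-corrected energy is usually found within 0.4 kcal/mol of the gap in electronic energy; a barrier by itself moves by 0.9 kcal/mol in the median, at least twice as far as a gap (0.2 kcal/mol); what is counted is how the change of the kind of energy carries through a pair, not the error of the harmonic treatment.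

Worked on this pair: a move of 0.2 kcal/mol, within the 0.4 kcal/mol that eight of ten keep; the order of the two is too close to call in electronic energy and called in the zero-point-corrected energy, with the 2-pyridyl member the lower.

How often such an estimate holds was counted on some computed cases of the class; for further cases it may hold less often.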